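Notes for later on one step: `C[Si](C)(C)[C:6]1=[CH:5][CH:9]=[CH:8][C@@H:1]1[SiH3:4]>>C[Si](C)(C)[C:6]1=[CH:1][C@@H:8]([SiH3:4])[CH:9]=[CH:5]1`.

The forecaster's first thought on seeing these structures was that silicon should bridge two ring carbons more comfortably than a hydrogen or an alkyl group would. The forecaster reasoned that silicon is large and polarisable, that its bonds to carbon are long and rather weak, and that it can accept electron density into low-lying empty orbitals. It pictured the silicon above the ring edge shared by C1 and C8, with a partial bond to each. It expected the ring carbons to share a delocalised electron system meanwhile. The forecaster reasoned that this ease of bridging should decide the height of the barrier, and it guessed a figure from there.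

Now the drawn structures. The saturated carbon C1 carries the silyl group and is bonded to C6, which carries the trimethylsilyl group. In the product the saturated carbon is C8, bonded to C1 and C9, so it has no direct bond to C6. The silyl group has to leave C1 and attach to C8: Si4-C1 breaks and a new Si4-C8 bond forms. In the reactant C8-C9 and C5-C6 are drawn double; in the product C1-C6 and C9-C5 are drawn double.

The forecaster judged the trimethylsilyl group a spectator for the bond changes. It reasoned that moving the silyl group away from that neighbour should give a small driving force toward the product. It assumed that a normal silicon-carbon single bond would be the yardstick, with both partial bonds stretched past it. It expected the breaking Si4-C1 to be slightly shorter than the forming Si4-C8. The forecaster concluded that this small asymmetry would leave the transition state central.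

Now to the calculation, one item at a time.

As drawn, from left to right, this step is a [1,5]-sigmatropic shift of a silyl group around a cyclopentadiene ring.

The path has a single stage.

Its saddle point has a single imaginary frequency of 356i cm-1.

Take the silicon-carbon bond that has to break. The path opens with Si4-C1 measuring 1.92 Å at the reactant end of the path. The saddle point has Si4-C1 measuring 2.16 Å at the transition state. The forecast of 2.23 Å for Si4-C1 was 0.07 Å too long, which counts as a hit.

Now the silicon-carbon bond that has to form. The optimised saddle-point structure has Si4-C8 measuring 2.14 Å. The forecast of 2.27 Å for Si4-C8 was 0.13 Å too long, which counts as a hit. The path closes with Si4-C8 measuring 1.92 Å at the product end of the path. Side by side, Si4-C8 at the transition state, 2.14 Å, and Si4-C1, 2.16 Å, are about the same.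

Bond orders are the next measure, and charges are IAO charges and bond orders are Wiberg bond orders in the IAO basis, at B3LYP-D3(BJ)/def2-SVP. The two silicon-carbon bonds at the saddle point carry an Si4-C8 bond order of 0.45 at the transition state and an Si4-C1 bond order of 0.42. Two of the ring bonds carry a C1-C6 bond order of 1.33 and a C9-C5 bond order of 1.47. The remaining two ring bonds on the list of changes carry a C8-C9 bond order of 1.32 and a C5-C6 bond order of 1.41.

Now for the position of the saddle point between the two ends. Counted by bond order, Si4-C8 has covered 52% of the way to its product bond order, and Si4-C1 has covered 51% of the way to its product bond order. For the motion across the saddle point, of the stretching of the two forming and breaking bonds in the imaginary mode, Si4-C8 makes up 49%, and of the stretching of the two forming and breaking bonds in the imaginary mode, Si4-C1 makes up 51%. The two forming and breaking bonds have made 52% of their change in bond order on average at the transition state, with a synchronicity of 0.99 at the transition state alongside. The blind forecast that the transition state would be central holds: this is a central transition state.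

Charges next, each atom beside its own reactant value. For Si4, the calculation pairs Si4 with a charge of 0.64 e at the reactant end of the path with Si4 with a charge of 0.68 e at the transition state. The carbon that the silyl group leaves shows C1 with a charge of -0.34 e at the reactant end of the path beside C1 with a charge of -0.23 e at the transition state. The carbon that receives it shows C8 with a charge of -0.16 e at the reactant end of the path beside C8 with a charge of -0.25 e at the transition state.

That leaves the energies. Energies are given in electronic energy at ωB97M-V/def2-TZVP//B3LYP-D3(BJ)/def2-SVP in the gas phase, unless something else is named, and a barrier is counted from the reactant at its lowest located minimum. The step as drawn comes with a 0.8 kcal/mol reaction energy in electronic energy between the separate, relaxed molecules of the two sides at ωB97M-V/def2-TZVP//B3LYP-D3(BJ)/def2-SVP in the gas phase. The climb to the saddle point comes out as a 12.6 kcal/mol barrier in electronic energy above the reactant at its lowest located minimum at ωB97M-V/def2-TZVP//B3LYP-D3(BJ)/def2-SVP in the gas phase. The blind forecast of 16.0 kcal/mol for the barrier in electronic energy above the reactant at its lowest located minimum at ωB97M-V/def2-TZVP//B3LYP-D3(BJ)/def2-SVP in the gas phase was 3.4 kcal/mol too high.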